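`C[C@H:7]1[O:5][C@H:4]1C=O>>C[CH2:7][O+:5]=[C:4]=C[O-]` is the first reaction and `C[c:9]1o[n:1](C)[c:11](=[O:12])[cH:3]1>>C[C@@:9]1([CH:3]=[C:11]=[O:12])O[N:1]1C` is the second. How does the barrier of the epoxide's ring opening with hydrogen shift stand against that of the five-membered heterocycle's contraction to a three-membered ring, in electronic energy and in free energy, and how much does the gap move between the two?

The reactant of the first reaction is an epoxide, a three-membered ring of two carbon atoms and one oxygen atom. Its ring atoms are C7, O5 and C4. C7 bears a methyl group and one hydrogen; C4 bears an aldehyde group and the hydrogen H4. Both ring carbons are stereocentres as drawn, and the molecule holds six bonds to hydrogen. In the reaction H4 leaves C4 and goes to the neighbouring carbon: C4-H4 breaks and C7-H4 forms. The ring bond C7-C4 breaks as well, which opens the ring, while O5 is joined to both carbons at the start and at the end. O5-C4 rises to a double bond. Two bonds break and one forms. The product `C[CH2:7][O+:5]=[C:4]=C[O-]` is an open chain. C7, now a methylene carbon with the former H4 on it, makes up an ethyl group with the old methyl group, and the ethyl group hangs on O5. O5 carries a formal positive charge and is doubly bonded to C4. C4 has no hydrogen left and is doubly bonded also to the carbon that was the aldehyde carbon, whose oxygen now carries a formal negative charge and a single bond. At the saddle point three of the four named atoms form a ring, and a bond that changes lies outside it.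

The reactant of the second reaction is a five-membered ring of three carbon atoms, one nitrogen atom and one oxygen atom, with nitrogen and oxygen next to each other. Going round, `C[c:9]1o[n:1](C)[c:11](=[O:12])[cH:3]1` has C9, the unlabelled ring oxygen, N1, C11 and C3. C9 bears a methyl group, N1 bears another, C11 bears the exocyclic carbonyl oxygen O12, and C3 bears one hydrogen. The molecule holds seven bonds to hydrogen, and the product has the same seven on the same atoms. N1-C11 breaks and N1-C9 forms: the nitrogen lets go of the carbonyl carbon and binds the carbon that already holds the ring oxygen. C9-C3 drops to a single bond and C11-C3 rises to a double bond. One bond forms and one breaks. The product holds a three-membered ring of carbon, oxygen and nitrogen, an oxaziridine, and a ketene group beside it. In `C[C@@:9]1([CH:3]=[C:11]=[O:12])O[N:1]1C` C9 is the ring carbon, a stereocentre as drawn, with its methyl group and the chain of C3, C11 and O12 on it; C11 is doubly bonded to C3 and to O12. At the saddle point four of the five named atoms form a ring, and a bond that changes only in its computed order, C11-O12, lies outside it.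

Both reactions rearrange a single heterocycle with a ring oxygen and a carbonyl group, and both end with a carbon that holds two cumulated double bonds. The first opens a three-membered ring and leaves an open chain with two formal charges; the second trades a five-membered ring for a three-membered one and leaves a product drawn without charges. In the first the carbonyl group is an aldehyde outside the ring and ends as a carbon-oxygen single bond with the negative charge; in the second the carbonyl carbon is a ring member and ends as the middle carbon of the ketene. Both stereocentres of the epoxide are gone in its product; the second reaction starts with none and ends with one at C9 and another at the oxaziridine nitrogen, whose configuration the drawing leaves open. Nitrogen is present in the second molecule alone. As to the atoms that move, in the first reaction a hydrogen is among the atoms whose bonds form or break, in the second reaction none is; both start from one molecule and end as one.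

Each barrier is counted from the minimum at the reactant end of the path; all stand at ωB97M-V/def2-TZVP on geometries from B3LYP-D3(BJ)/def2-SVP in the gas phase. A frequency calculation at B3LYP-D3(BJ)/def2-SVP gives the zero-point and thermal terms; the temperature is 298.15 K. From electronic energy to free energy, the first reaction's barrier in kcal/mol reads 76.0 (electronic energy), 72.8 (zero-point energy added), 72.9 (enthalpy), 72.8 (free energy, harmonic, 1 atm), 72.7 (free energy, low modes after Grimme, 1 M). The second reaction's barrier in kcal/mol: electronic energy 78.9; with zero-point energy 75.8; enthalpy 75.9; free energy (harmonic, 1 atm) 75.8; free energy (low modes after Grimme, 1 M) 75.7. From 1 atm to 1 M neither free-energy barrier moves: in each reaction one species becomes one saddle point. Apart from the standard state, the last step moves the first reaction's barrier by -0.1 and the second's by -0.1 kcal/mol: the low modes' treatment after Grimme.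

Set side by side, epoxide opening against ring contraction, the first reaction's barrier less the second's is -2.9 kcal/mol in electronic energy and -3.0 kcal/mol in free energy (low modes after Grimme, 1 M): the gap moves by no more than 1.0 kcal/mol. For the hydrogen shift and for the nitrogen shift, zero-point energy shifts the first reaction's barrier by -3.2 and the second's by -3.1 kcal/mol: the two steps are about the same. Bonds to hydrogen can be counted off the drawings: above 2,500 cm-1 the first reaction has six modes in the reactant and five at the saddle point, the second seven and seven; in both the first count equals the number of bonds to hydrogen atoms. With H4 passing from C4 to C7 in the epoxide, the modes above 2,500 cm-1 move the first reaction's barrier by -4.5 and the second's by +0.1 kcal/mol: the first reaction's part is the lower by 4.6 kcal/mol; all other modes together move the first's by +1.3 and the second's by -3.2 kcal/mol. Hydrogen shift beside nitrogen shift: this pair's two zero-point steps are about the same; in 79 of 100 pairs of this kind the zero-point step is the lower where a hydrogen is among the atoms whose bonds form or break. The epoxide's step moves a hydrogen from one carbon to its neighbour, and among the 830 reactions from one molecule, where a hydrogen goes from carbon to carbon, the zero-point step has a median of -3.7 and its first and last tenth at -5.2 and -2.7 kcal/mol: the first reaction's, -3.2 kcal/mol, lies between these two tenths. In the ring contraction, -3.1 kcal/mol is the second reaction's zero-point step; the 2,894 reactions from one molecule with no hydrogen among the atoms whose bonds form or break, whose changing bonds close a ring of four, have a median of -1.9, with the first tenth at -3.3 and the last at -0.8 kcal/mol: it lies between the two tenths.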